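Which bonds have to be made and broken in `C=CC[N:2]=[N+:5]=[N-:4].NC(=O)[CH:8]=[CH2:1]>>C=CC[N:2]1[N:5]=[N:4][CH2:1][C@@H:8]1C(N)=O`, and what does the calculation give for its barrier?

The step drawn here, read from left to right, is a 1,3-dipolar cycloaddition of an azide to an alkene. Two bonds have to be made: N2-C8 and N4-C1. No bond breaks outright. N2-N5 drops to a single bond, and C8-C1 drops to a single bond. The azide is allyl azide, a chain of three nitrogens: N2 carries the allyl group and is joined to N5, the central nitrogen with the formal positive charge, and N5 is joined to the terminal N4, with the formal negative charge. The alkene is acrylamide, whose double bond joins C8 and C1. C8 bears one hydrogen and the amide group, attached through its carbonyl carbon. C1 is the methylene end, with two hydrogens. The substituted end of the azide, N2, bonds to the substituted carbon C8, and the unsubstituted end, N4, bonds to C1. The product holds a five-membered ring of N2, N5, N4, C1 and C8, and it carries no formal charges. C8 is a stereocentre there, drawn with one configuration.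

Nothing was optimised in a solvent model: the gas-phase geometries are kept, and the energy in such a model is computed on them as they are; every barrier is taken from the separated molecules; barriers are told in electronic energy, at B3LYP-D3(BJ)/def2-SVP. For this step the calculation gives a barrier of 13.3 kcal/mol in a conductor-like polarizable continuum model of acetonitrile and of 11.4 kcal/mol in the SMD (solvation model based on density) continuum model of acetonitrile: the change of model shifts the barrier by -1.9 kcal/mol. Among the steps counted for the class, 647 in all, the median shift of the barrier is -1.4 kcal/mol; eight of ten lie between -1.7 kcal/mol and -1.0 kcal/mol; this step, itself counted, lies below that span. As for a further step of this class, the barrier in the SMD model of acetonitrile is estimated as the one in the conductor-like model of acetonitrile less 1.4 kcal/mol; the margin that goes with the estimate is 0.4 kcal/mol (so far does the span reach from its median); that margin is on the change of model alone. With this step's own numbers the rule reads 13.3 kcal/mol less 1.4 kcal/mol, or 11.9 kcal/mol; in the SMD model of acetonitrile the calculation finds 11.4 kcal/mol; the gap, 0.5 kcal/mol, lies outside the margin; had nothing been taken off, 1.9 kcal/mol would lie between the two. On the same geometries the more reliable ωB97M-V/def2-TZVP puts this step's gas-phase barrier 7.6 kcal/mol higher than B3LYP-D3(BJ)/def2-SVP does.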